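The problem. Propene meets a diol that carries an amino and a hydroxyl group on each of its two carbons: `C[CH:8]=[CH2:2].N[CH:6](O)[CH:1](N)O>>N/[C:6](O)=[C:1](\N)O.C[CH2:8][CH3:2]`. How high is the barrier, and what is the reaction energy? Energies are given in electronic energy at B3LYP-D3/TZVP in the gas phase, unless something else is named, and a barrier is counted from the separate reactants, each as the data set optimised it on its own. The saddle point and the energies, at B3LYP-D3/TZVP, come from the RGD1 data set, which assigned the saddle point to this reaction with a trained classifier and reports no path followed from it at a DFT level; ours, on the data set's geometries, are the bond orders and charges, at B3LYP-D3(BJ)/def2-SVP.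

I read the structures before anything else. In the reactants, C8 and C2 are the two alkene carbons of `[CH2:2]=[CH:8]C`. C8 bears the methyl group, and C2 is the methylene end. In `N[CH:6](O)[CH:1](N)O`, C1 and C6 are neighbours, joined by a single bond. Each holds one amino group, one hydroxyl group and one hydrogen. H1 sits on C1. H6 sits on C6.

Now the products. `C[CH2:8][CH3:2]` is propane, so the alkene has taken up two hydrogens. The former H1 is on C8 and the former H6 is on C2. I commit to that: C8-H1 forms and C2-H6 forms. On the other partner H1-C1 breaks and H6-C6 breaks. C1-C6 rises to a double bond in `N/C(O)=C(\N)O`. C8-C2 drops to a single bond. Four bonds made or broken, two that change their order.

What kind of transition state is this? I count the reacting atoms around: C1, H1, C8, C2, H6, C6, and back to C1. That is a ring of six atoms. Both hydrogens stand between two carbons in it.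

Where do the two hydrogens stand at the saddle point? The geometry shows C8-H1 at 1.40 Å and C2-H6 at 1.32 Å and H1-C1 at 1.33 Å and H6-C6 at 1.42 Å at the transition state.

How far has each bond changed there? I need a definition: by bond order is meant the Wiberg bond order in the IAO basis, by charge the IAO charge, at B3LYP-D3(BJ)/def2-SVP on the data set's geometries. On the two new bonds: C8-H1 stands at 46% of its change in bond order at the transition state, and C2-H6 stands at 56% of its change in bond order. On the two breaking bonds: H1-C1 stands at 47% of its change in bond order, and H6-C6 stands at 57% of its change in bond order. How evenly do the changes run across the ring? The calculation gives a synchronicity of 0.94 at the transition state. And where does the saddle point lie between the two sides? On average the four forming and breaking bonds stand at 51% of their change in bond order at the transition state, and the saddle point is central.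

What of the two carbon-carbon bonds in the ring? The calculation gives a bond order of 1.18 for C1-C6 at the transition state and a bond order of 1.30 for C8-C2.

How is the charge spread over the ring carbons? The alkene carbons carry a charge of -0.35 e on C2 and a charge of -0.18 e on C8. The two carbons that give up hydrogen carry a charge of 0.20 e on C1 and a charge of 0.19 e on C6.

Now the energies. How high is the climb to this six-membered ring? The calculation gives a 48.1 kcal/mol barrier in electronic energy at B3LYP-D3/TZVP in the gas phase (above the separate reactants, each as the data set optimised it on its own). How do the two sides compare? The calculation gives a -6.2 kcal/mol reaction energy in electronic energy at B3LYP-D3/TZVP in the gas phase (between the molecules of the two sides, each as the data set optimised it on its own). And the way back? For that the calculation gives a 54.3 kcal/mol reverse barrier in electronic energy at B3LYP-D3/TZVP in the gas phase (above the separate products, each as the data set optimised it on its own).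

Answer: a barrier of 48.1 kcal/mol in electronic energy at B3LYP-D3/TZVP in the gas phase (above the separate reactants, each as the data set optimised it on its own); a reaction energy of -6.2 kcal/mol in electronic energy at B3LYP-D3/TZVP in the gas phase (between the molecules of the two sides, each as the data set optimised it on its own). A second calculation, at the more reliable ωB97M-V/def2-TZVP//B3LYP-D3(BJ)/def2-SVP and with each molecule at its lowest located minimum, gives this step a forward barrier of 58.7 kcal/mol and a reaction energy of -0.4 kcal/mol.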